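What could the forecaster see, and what was hidden from it? It saw the drawn structures, the list of bonds that change, and the method; it saw no energy and no geometry. The reactant is `C/[C:7]([C:2]#N)=[C:5](\O)[O:3]N`. C7 carries the cyano carbon C2, and C5 carries the hydroxyl group and the oxygen O3 of the aminooxy group. In the step O3-C2 forms, C7-C2 breaks and C5-O3 breaks, while C5-C7 rises to a triple bond as drawn. The products are `C[C:7]#[C:5]O` and `N#[C:2][O:3]N`. The reacting atoms C2, C7, C5 and O3 make a ring of four at the transition state.

From this the forecaster reasoned that two substituents swapping partners across a four-membered ring should be formally unfavourable. It reasoned that two strong sigma bonds would be traded for one, so the climb should be costly. The forecaster thought the hydroxyl group could support positive character at C5 as O3 departs, and it thought that C2 could welcome O3. The forecaster concluded that these two helps should keep the barrier from being extreme. The forecaster assumed a reaction that costs energy, so the transition state should look like the products. It expected C5-O3 to be close to rupture there, and it expected O3-C2 to be formed in good part.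

What has to be known to test this? The geometry at the saddle point comes before any energy. For the new bond, the optimised structure has an O3-C2 distance of 1.54 Å at the transition state, against an O3-C2 distance of 1.29 Å at the product end of the path. On that length, the blind forecast of 1.80 Å for O3-C2 at the transition state is 0.26 Å longer than the calculated value. What of the oxygen leaving C5? That bond starts from a C5-O3 distance of 1.35 Å at the reactant end of the path and the saddle point shows a C5-O3 distance of 2.09 Å at the transition state. The forecast of 1.95 Å for C5-O3 is 0.14 Å shorter than the calculated value and counts as a hit. The third bond of the ring starts from a C7-C2 distance of 1.42 Å at the reactant end of the path and reaches a C7-C2 distance of 1.57 Å at the transition state.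

Lengths alone leave open how far each bond has changed. A convention is needed: by bond order is meant the Wiberg bond order in the IAO basis, by charge the IAO charge, at B3LYP-D3(BJ)/def2-SVP. On that scale C5-O3 has made 74% of its change in bond order at the transition state, and O3-C2 has made 58% of its change in bond order. For the carbon-carbon bond to the cyano group, C7-C2 has made 28% of its change in bond order. The mean is then the number to ask for: on average the three forming and breaking bonds stand at 54% of their change in bond order. As to the place of the saddle point on the path, the blind forecast that the transition state would be late does not hold: the transition state is central.

How high is the climb? The convention for energies: what follows is electronic energy at ωB97M-V/def2-TZVP on geometries from B3LYP-D3(BJ)/def2-SVP in the gas phase wherever nothing else is named, with each barrier counted from the minimum at the reactant end of the path. The calculation finds a barrier of 103.5 kcal/mol in electronic energy above the minimum at the reactant end of the path at ωB97M-V/def2-TZVP//B3LYP-D3(BJ)/def2-SVP in the gas phase. Set beside this number, the blind forecast of 56.0 kcal/mol for the barrier in electronic energy above the minimum at the reactant end of the path at ωB97M-V/def2-TZVP//B3LYP-D3(BJ)/def2-SVP in the gas phase lies 47.5 kcal/mol under the calculated value.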